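`COC(OC)[N:8]=[C:6]=[N:9]C.[O:3]=[CH:7][OH:1]`

Two bonds have to be made, N8-H1 and C6-O3, and one has to be broken, O1-H1, in this step: `COC(OC)[N:8]=[C:6]=[N:9]C.[O:3]=[CH:7][OH:1]>>COC(OC)[NH:8]/[C:6](=[N:9]/C)[O:3][CH:7]=[O:1]`. The step drawn here, read from left to right, is an addition of a carboxylic acid to a carbodiimide over a ring of six, giving the O-acylisourea.

The left side holds two molecules. The first is the carbodiimide `C[N:9]=[C:6]=[N:8]C(OC)OC`, a chain of N8, C6 and N9 in which C6 stands between two double bonds. N9 carries a methyl group. N8 carries a carbon bearing one hydrogen and two methoxy groups. The second molecule is formic acid, `[O:3]=[CH:7][OH:1]`, whose carbon C7 bears one hydrogen, a double bond to O3 and a single bond to O1, and O1 holds the hydrogen H1. The right side holds one molecule, `C/[N:9]=[C:6](/[NH:8]C(OC)OC)[O:3][CH:7]=[O:1]`, with every atom of both starting molecules in it. H1 passes from O1 to N8, where the N8-H1 bond forms. N8-C6 drops to a single bond. O3, the carbonyl oxygen of the acid, takes up the new bond to C6. O3-C7 drops to a single bond, and C7-O1 rises to a double bond. C6 now carries N8, O3 and N9, and N8 carries the former H1, C6 and the carbon with the two methoxy groups.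

By reaction energy is meant the difference between the separate, relaxed molecules of the two sides; the geometries come from B3LYP-D3(BJ)/def2-SVP and stay the same at both levels; electronic energies in the gas phase are used throughout. This step's reaction energy reads -19.1 kcal/mol at B3LYP-D3(BJ)/def2-SVP and -12.5 kcal/mol at B3LYP-D3(BJ)/def2-TZVP, a shift of +6.6 kcal/mol. For this class (71 counted steps), the shift has a median of +6.5 kcal/mol, eight of ten from +6.1 kcal/mol to +7.3 kcal/mol; not among those counted, this step lies inside that span. With a further step of this class in hand, add 6.5 kcal/mol to the value at B3LYP-D3(BJ)/def2-SVP, and the result estimates that step's reaction energy at B3LYP-D3(BJ)/def2-TZVP, usually to within 0.8 kcal/mol, that span's farthest reach from its median; what the margin covers is the shift's spread among the counted steps, not the error of either level. On this step: -19.1 kcal/mol plus 6.5 kcal/mol gives -12.6 kcal/mol, against -12.5 kcal/mol at B3LYP-D3(BJ)/def2-TZVP, 0.1 kcal/mol away, inside the margin; taken over unchanged, the value at B3LYP-D3(BJ)/def2-SVP would lie 6.6 kcal/mol from the one at B3LYP-D3(BJ)/def2-TZVP.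

How often such an estimate holds was counted on some computed cases of the class; for further cases it may hold less often.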